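A: Start with the ring in `CC(C)(C)O[C:7]1=[CH:4][CH2:9][S:6](=O)(=O)[C@@H:8]1C`. It is a five-membered cyclic sulfone built from S6, C8, C7, C4 and C9. A methyl group sits on C8, right beside the sulfur, and a tert-butoxy group sits on C7, the neighbouring ring carbon. C7 and C4 carry the ring double bond, and C9 is a methylene on the far side of S6.

B: What has to happen to that ring?

A: C8-S6 and C9-S6 break, and sulfur dioxide, `O=S=O`, leaves. C8-C7 rises to a double bond, C4-C9 rises to a double bond, and C7-C4 drops to a single bond. A diene remains.

B: Both routes change those same bonds. Where is the fork, then?

A: It lies in the geometry of the new double bond between C7 and C8. One path gives the Z-alkene `[CH2:9]=[CH:4]/[C:7](=[CH:8]/C)OC(C)(C)C`, with the methyl on C8 cis to the tert-butoxy oxygen. The other gives the E-alkene `[CH2:9]=[CH:4]/[C:7](=[CH:8]\C)OC(C)(C)C`, with that methyl cis to the vinyl group on C7.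

B: What would one expect from the structures alone?

A: The forecaster reasoned that the methyl would turn outward on the way to the Z-alkene and inward on the way to the E-alkene. The forecaster judged that inward rotation would push the methyl toward the hydrogens on C9. The forecaster thought that outward rotation would bring the methyl next to the tert-butoxy oxygen. The forecaster expected that contact to be the softer one, with the tert-butyl group free to swing away. The forecaster expected that the Z-alkene path would have the lower barrier. It reasoned that the oxygen contact would shrink the gap from a plain inward-versus-outward preference for an alkyl group. The level is ωB97M-V/def2-TZVP//B3LYP-D3(BJ)/def2-SVP in the gas phase and the energies are given in electronic energy, unless something else is named; a barrier is counted from the reactant at its lowest located minimum. The blind forecast that the Z-alkene path would have the lower barrier holds: the barrier in electronic energy above the reactant at its lowest located minimum at ωB97M-V/def2-TZVP//B3LYP-D3(BJ)/def2-SVP in the gas phase on the E-alkene path, 37.7 kcal/mol, is higher than that on the Z-alkene path, 32.4 kcal/mol. The blind forecast of 2.5 kcal/mol for the gap by which the Z-alkene path would lie below the other, both barriers taken in electronic energy above the reactant at its lowest located minimum at ωB97M-V/def2-TZVP//B3LYP-D3(BJ)/def2-SVP in the gas phase, came out 2.8 kcal/mol too small.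

B: Now the transition states. What do the two breaking bonds look like there?

A: For what comes next, by bond order is meant the Wiberg bond order in the IAO basis, at B3LYP-D3(BJ)/def2-SVP. Take the lengths in the optimised structures: one saddle point has 2.09 Å for C8-S6 and 2.43 Å for C9-S6 at the Z-alkene transition state. The other has 2.10 Å for C8-S6 and 2.49 Å for C9-S6 at the E-alkene transition state.

B: Which of the two bonds has moved further in each?

A: At the Z-alkene transition state, C9-S6 is further along than C8-S6, and at the E-alkene transition state, C8-S6 is less advanced than C9-S6. Along the path as a whole, the transition state is central in both paths.

B: Then what sets the two saddle points apart?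

A: The two paths are about the same in the C8-S6 distance, the share of its change in bond order that C8-S6 has made and the share of its change in bond order that C9-S6 has made, all at the transition state. On the remaining breaking bond, C9-S6 at the E-alkene transition state, 2.49 Å, is longer than that bond at the Z-alkene transition state, 2.43 Å.

B: Back to the energies. How do the two paths stand side by side?

A: The Z-alkene path is favoured over the E-alkene path, of the paths computed, and the barrier in electronic energy above the reactant at its lowest located minimum at ωB97M-V/def2-TZVP//B3LYP-D3(BJ)/def2-SVP in the gas phase of the E-alkene path lies 5.3 kcal/mol above that of the Z-alkene path.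

B: And at the level of the geometries alone?

A: The barrier in electronic energy above the reactant at its lowest located minimum at B3LYP-D3(BJ)/def2-SVP in the gas phase on the Z-alkene path, 17.6 kcal/mol, is lower than that on the E-alkene path, 21.8 kcal/mol.

B: What do the two sides of the reaction come to, with the molecules apart?

A: The calculation comes to a reaction energy on the Z-alkene path of 19.8 kcal/mol in electronic energy between the separate, relaxed molecules of the two sides at ωB97M-V/def2-TZVP//B3LYP-D3(BJ)/def2-SVP in the gas phase. Next to it stands a reaction energy on the E-alkene path of 20.8 kcal/mol in electronic energy between the separate, relaxed molecules of the two sides at ωB97M-V/def2-TZVP//B3LYP-D3(BJ)/def2-SVP in the gas phase.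

B: Does the C9-S6 distance at the transition state go along with the barrier here?

A: In this pair the lower barrier in electronic energy above the reactant at its lowest located minimum at ωB97M-V/def2-TZVP//B3LYP-D3(BJ)/def2-SVP in the gas phase goes with the shorter C9-S6 distance at the transition state.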